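`CC(C)/[CH:5]=[S+:9]/[O-:3].C[C:4](c1ncco1)=[CH2:8]`

Five atoms make up the ring in which the bonds change: C5, S9 and O3 of one partner, C4 and C8 of the other. For the oxazol-2-yl member the step is drawn as `CC(C)/[CH:5]=[S+:9]/[O-:3].C[C:4](c1ncco1)=[CH2:8]>>CC(C)[C@H:5]1[S:9][O:3][CH2:8][C@:4]1(C)c1ncco1`, and for the methoxy member as `CC(C)/[CH:5]=[S+:9]/[O-:3].CO[C:4](C)=[CH2:8]>>CO[C@@:4]1(C)[C@H:5](C(C)C)[S:9][O:3][CH2:8]1`. Both members start from the same partner, `CC(C)/[CH:5]=[S+:9]/[O-:3]`; the other partner is `[CH2:8]=[C:4](C)c1ncco1` in the one case and `[CH2:8]=[C:4](C)OC` in the other. Two bonds form, C5-C4 and O3-C8, and the ring closes. C5-S9 drops to a single bond, and C4-C8 drops to a single bond.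

The one difference is the group on C4, which stands there beside a methyl group in both members. The varied group therefore sits directly on a reacting atom, one that gains a bond in this step, and C8 is its neighbour. This leaves questions open. How high is the barrier in each member? Which of the two new bonds answers to the exchange at C4, the one that forms at that carbon or the one that closes at C8? And where around the ring do the charges differ?

The barrier comes up for discussion here. Unless something else is named, barriers are counted from the separated molecules and given in electronic energy, in the gas phase, at ωB97M-V/def2-TZVP//B3LYP-D3(BJ)/def2-SVP. The members are compared by their endo transition states, and the exo ones are left out. Endo and exo go by the alkene's methyl group here, and not by its ether or aryl group. For this pair, from the methoxy member to the oxazol-2-yl member the barrier in electronic energy above the separated molecules at ωB97M-V/def2-TZVP//B3LYP-D3(BJ)/def2-SVP in the gas phase goes down by 10.3 kcal/mol, from 29.9 kcal/mol to 19.6 kcal/mol. From the calculation, a second pair of barriers stands beside these: the barrier in electronic energy above the separated molecules at B3LYP-D3(BJ)/def2-SVP in the gas phase for the methoxy member, 17.2 kcal/mol, is higher than that for the oxazol-2-yl member, 7.4 kcal/mol.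

Now the two transition states. By bond order is meant the Wiberg bond order in the IAO basis, by charge the IAO charge, at B3LYP-D3(BJ)/def2-SVP.

The exchange was made at C4. The bond to examine next is C5-C4, formed at that very atom. How far has it come in each member? The share of its change in bond order that C5-C4 has made at the transition state of the oxazol-2-yl member, 32%, is smaller than that at the transition state of the methoxy member, 40%.

The other new bond, O3-C8, closes at the methylene end of the alkene. In the calculation, O3-C8 stands at 41% of its change in bond order at the transition state of the methoxy member, and at the transition state of the methoxy member, O3-C8 and C5-C4 are about equally far along. O3-C8 stands at 46% of its change in bond order at the transition state of the oxazol-2-yl member.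

How does each transition state sit on the path as a whole? The transition state of the methoxy member is central, and the transition state of the oxazol-2-yl member is early. Where does the step end? According to the calculation, the reaction energy in electronic energy between the separate, relaxed molecules of the two sides at ωB97M-V/def2-TZVP//B3LYP-D3(BJ)/def2-SVP in the gas phase for the methoxy member, -26.6 kcal/mol, is higher than that for the oxazol-2-yl member, -31.6 kcal/mol.

The charges remain, taken around the ring from the atoms of the shared partner. At C5, the charge on C5 at the transition state of the methoxy member, -0.28 e, and that at the transition state of the oxazol-2-yl member, -0.26 e, are about the same. O3 carries a charge of -0.68 e on O3 at the transition state of the methoxy member and a charge of -0.66 e on O3 at the transition state of the oxazol-2-yl member. At the carbon that bears the varied group, the charge on C4 at the transition state of the oxazol-2-yl member, -0.06 e, is more negative than that at the transition state of the methoxy member, 0.17 e. At its neighbour in the ring, the charge on C8 at the transition state of the oxazol-2-yl member, -0.15 e, is more positive than that at the transition state of the methoxy member, -0.23 e.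

Does the charge on C8 at the transition state go along with the barrier in this pair?

In this pair the lower barrier in electronic energy above the separated molecules at ωB97M-V/def2-TZVP//B3LYP-D3(BJ)/def2-SVP in the gas phase goes with the less negative charge on C8 at the transition state.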